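`[Ru:6]<-1(<-[C]2N(C=CN2c2c(C)cccc2C)c2c(cccc2C)C)(=[CH:3]c2ccc(F)cc2)([Cl:5])(<-[CH:2](=[CH2:4]1)CCCCCCCC#CC#C/C=C\C(C)=O)[Cl:1]`

Begin with what you can leave alone: on both sides of the step, the fluorophenyl group stays on C3, and the long chain on C2 keeps the diyne and the enone at its far end. C4 carries hydrogens alone, here as later. Here is the step: `[Ru:6]<-1(<-[C]2N(C=CN2c2c(C)cccc2C)c2c(cccc2C)C)(=[CH:3]c2ccc(F)cc2)([Cl:5])(<-[CH:2](=[CH2:4]1)CCCCCCCC#CC#C/C=C\C(C)=O)[Cl:1]>>[Ru:6]1([Cl:5])([C@@H:3]([CH2:4][C@H:2]1CCCCCCCC#CC#C/C=C\C(=O)C)c1ccc(F)cc1)(<-[C]1N(c2c(cccc2C)C)C=CN1c1c(cccc1C)C)[Cl:1]`. What happens here? What happens here is the closure of a four-membered ring from a ruthenium carbene and a bound alkene. And what sits on the metal? In the starting complex Ru6 bears a dixylyl imidazolylidene carbene and two chloride ligands. Where do the bonds move? In the drawing C3-C4 forms, and C2-C4 and Ru6-C3 each drop from a double to a single bond; the side-on hold of the alkene gives way to a bond from C2 to Ru6. Trace the new ring at the end and you pass through Ru6, C3, C4 and C2 in turn. It is not drawn, but at the end C4 is in contact with Ru6. Where do the values in this account come from? Behind the energies and structures stands OrbMol v2, which is a neural network potential; OrbMol v2 was fitted to ωB97M-V/def2-TZVPD, and a small network trained at this level on similar steps corrected energies and geometries alike. The complex was computed as a singlet at all three points.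

The forecaster had the structures, the type of step, the method and a remark on the start, and no number. The forecaster judged that the alkene, already held side-on by an electron-poor metal, needed little reorganisation. It pictured the chlorides bending toward a trans arrangement while C3 and C4 tilted toward each other. It reasoned that the strong carbene donor opposite the forming ring made C4 more nucleophilic toward the electrophilic C3, and it expected a small barrier on that account. It judged that two things raised the barrier a little: the fluorophenyl group lost its conjugation with the metal-carbon double bond, and the chain on C2 added crowding near the xylyl groups. It considered bond formation at the unsubstituted C4 the favourable regiochemistry and expected the remote diyne-enone tail to play almost no part. For the energy change, it reasoned that strong metal-carbon sigma bonds offset the ring strain while the lost conjugation and the substituents pushed back, and it settled on a step slightly downhill. It expected a moderately early saddle point, given the low barrier and the weak driving force.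

Now turn to the calculation. Zero-point energy is left out of the electronic energies. Energies are gas-phase electronic energy, counted from the starting minimum. The profile holds a 3.1 kcal/mol barrier. The barrier belongs to one initial conformer. Is the step downhill? The second minimum sits 2.3 kcal/mol below the first. The same profile gives 5.4 kcal/mol for the reverse step.

What does the saddle point look like? At the saddle point C3-C4 is 2.09 Å, at the end 1.58 Å. At the start C2-C4 is 1.36 Å, at the transition state 1.42 Å, at the end 1.59 Å. And the bonds to the metal? At the saddle point Ru6-C3 measures 1.86 Å; it is 1.83 Å at the start and 1.97 Å at the end. Ru6-C2 runs from 2.12 Å in the transition state to 1.95 Å at the end. Ru6-C4 runs from 2.27 Å in the transition structure to 2.20 Å at the end. Do the chlorides move? At the saddle point the angle Cl1-Ru6-Cl5 comes to 172°; it is 169° at the start and 176° at the end.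

How did the forecast fare? The guess of 8.0 kcal/mol for the barrier lay 4.9 kcal/mol too high. The guess for end minus start, -1.5 kcal/mol, lay 0.8 kcal/mol too high. For C3-C4 at the saddle point the forecast came to 2.10 Å, 0.01 Å too long. The earlier and later steps of the cycle were not computed.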